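Which groups sit at the reacting atoms of `Cc1ccc([C:8]#[N+:10][CH-:6][CH:7]=[C:3](C)[CH3:2])cc1>>Cc1ccc(/[CH:8]=[N:10]/[CH:6]=[CH:7]\[C:3](C)=[CH2:2])cc1`? C8 carries a para-tolyl ring beside its bond to N10. C2 is a methyl carbon on C3, and C3 bears a second methyl group. Follow the six atoms from one reacting carbon to the other: C2, C3, C7, C6, N10, C8.

The step drawn here, read from left to right, is a [1,6] shift of hydrogen from a methyl group, cis to the dipole on the far carbon of the vinyl group, to the nitrile carbon of a C-vinyl nitrile ylide, giving a 2-azatriene.

What changes at the hydrogen? H2 leaves C2 and passes to C8, so H2-C8 forms and H2-C2 breaks. And along the chain? C2-C3 rises to a double bond, C3-C7 drops to a single bond, and C7-C6 rises to a double bond. Across C7-C6 you see N10 and C3 drawn cis. Where are the formal charges? The reactant has a plus on N10 and a minus on C6, and the product has none. Between C8 and N10 you read a triple bond on the left and a double bond on the right. C2 ends as a methylene end with two hydrogens, and C8 as a carbon bearing one hydrogen.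

Nothing was optimised in a solvent model: the gas-phase geometries are kept, and the energy in such a model is computed on them as they are; each barrier stands above the reactant at its lowest located minimum; every barrier here is an electronic energy at B3LYP-D3(BJ)/def2-SVP. In the gas phase this step's barrier is 12.5 kcal/mol; in a conductor-like polarizable continuum model of toluene it is 13.1 kcal/mol, a shift of +0.6 kcal/mol with the change of medium. Taking the 166 counted steps of the class together, the median of the shifts is +0.6 kcal/mol, and +0.4 kcal/mol to +0.8 kcal/mol is the span of eight in ten; this step is one of the counted; it lies within that span. When a further step of the class is taken up, to get the barrier in the conductor-like model of toluene, add 0.6 kcal/mol to the one in the gas phase, plus or minus 0.2 kcal/mol, the span's greatest distance from the median; the margin tells how well the one medium's barrier can stand in for the other's, nothing on the continuum model's accuracy. For the step at hand, 12.5 kcal/mol plus 0.6 kcal/mol gives 13.1 kcal/mol, the very value computed in the conductor-like model of toluene, to the tenth; had nothing been added, 0.6 kcal/mol would lie between the two.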